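`Cl[C:2]#[N+:3][O-:5].[CH2:4]=[S:9]>>Cl[C:2]1=[N:3][O:5][CH2:4][S:9]1`

`[CH:2]#[N+:3][O-:5].[CH2:4]=[S:9]>>[CH:2]1=[N:3][O:5][CH2:4][S:9]1`

The two reactions shown share their class: either one, taken from left to right as drawn, is a 1,3-dipolar cycloaddition of a nitrile oxide to a thiocarbonyl group.

One change separates the two structures: C2 bears a chlorine atom in the chloro member and a hydrogen atom in the hydrogen member. Left-hand side, in each: an open chain C2, N3, O5, with a triple bond C2-N3, a formal plus charge on N3 and a formal minus charge on O5, beside a separate thiocarbonyl molecule whose C4 is double-bonded to S9. Right-hand side, in each: one neutral molecule, a ring of five atoms running C2, N3, O5, C4, S9. The right-hand side has two bonds that the left-hand side lacks: C2-S9 forms and O5-C4 forms. C2-N3 drops to a double bond, S9-C4 drops to a single bond, and the formal charges are gone. The chlorine or hydrogen stands directly on C2 on each side. C2 is one of the atoms whose bonds change.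

Which member has the lower, that is the more negative, reaction energy is said only for differences above 1.0 kcal/mol; the reaction energies compared come from the single level B3LYP-D3(BJ)/def2-SVP, for the gas phase; structures are not part of the comparison: reactants and products are those of B3LYP-D3(BJ)/def2-SVP, and so are the harmonic frequencies; a reaction energy is, for both members, the difference between the separate, relaxed molecules of the two sides, left-hand side subtracted from right-hand side; each free energy is that of ideal gases at 1 atm and 298.15 K; where two molecules become one, the free motion of two is traded for vibration in one, and the entropy so lost puts the reaction energy in free energy above the electronic one.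

In electronic energy, -50.8 kcal/mol is computed as the reaction energy of the chloro member, -43.0 kcal/mol as that of the hydrogen member; the two differ by 7.8 kcal/mol, with the chloro member the lower.

The chloro member's reaction energy in free energy amounts to -33.6 kcal/mol, the hydrogen member's to -27.4 kcal/mol; the two differ by 6.2 kcal/mol, with the chloro member the lower.

On paper, the hydrogen member's reaction forwards and the chloro member's backwards add up to an exchange, whose energy is the hydrogen member's reaction energy less the chloro member's.

Between electronic energy and free energy the shifts in reaction energy are +17.2 kcal/mol for the chloro member, +15.6 kcal/mol for the hydrogen member: the difference goes from +7.8 kcal/mol to +6.2 kcal/mol, a change of 1.6 kcal/mol.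

From 59 reactions of this class 83 pairs were formed and counted: one reaction energy shifts by 16.4 kcal/mol and a pair's difference by 0.8 kcal/mol (median sizes); in eight pairs out of ten the difference changes by 1.0 kcal/mol at most; for the 55 pairs that can be ranked in electronic energy, the ranking in free energy is the same in 53, reversed in none and too close to call in 2; this pair was itself counted.

For one more pair from the class, estimate the difference in free energy by the one in electronic energy; eight times out of ten the two lie within 1.0 kcal/mol; the lower member stays the lower in 53 of 55 pairs that can be ranked; the 0.8 kcal/mol of a difference compares with 16.4 kcal/mol for a reaction energy on its own: at least double; the counts compare one setting with the other and give no verdict on the harmonic treatment.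

For this pair the rule is off by 1.6 kcal/mol, a miss outside the 1.0 kcal/mol that covers eight pairs in ten; in electronic energy as in free energy, the lower reaction energy belongs to the chloro member.

How often such an estimate holds was counted on some computed cases of the class; for further cases it may hold less often.

On the same geometries the more reliable ωB97M-V/def2-TZVP gives electronic reaction energies of -59.0 kcal/mol for the chloro member and -49.9 kcal/mol for the hydrogen member.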